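Question: what does the step `CS[C:2]([O:4][CH2:8][C:3](F)=[CH2:1])=[S:9]>>CS[C:2](=[O:4])[S:9][CH2:1][C:3](F)=[CH2:8]` make and break, and where does its barrier stand?

The step drawn here, read from left to right, is a [3,3] rearrangement of an O-allylic thiono compound to the S-allylic thiolo compound, drawn as one step.

S9-C1 forms and O4-C8 breaks. In the reactant, C2 is a thiocarbonyl carbon: it bears a double bond to S9, a single bond to O4 and a methylthio group. O4 carries the methylene carbon C8, which is joined to C3; C3 bears fluorine and a double bond to the methylene end C1. In the product, C2 stands between two sulfur atoms as a carbonyl carbon, and C8 is the methylene end. C2-O4 rises to a double bond, S9-C2 drops to a single bond, C8-C3 rises to a double bond and C3-C1 drops to a single bond. At the saddle point the reacting atoms form a ring of six atoms, in a boat.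

Every barrier here is an electronic energy at B3LYP-D3(BJ)/def2-SVP; no structure was relaxed in a solvent model: each such model acts on the gas-phase geometries as they are; each barrier stands above the reactant at its lowest located minimum. The barrier of this step is 28.8 kcal/mol in the gas phase, 26.7 kcal/mol in a conductor-like polarizable continuum model of acetonitrile, and the shift is -2.1 kcal/mol. With 367 steps of this class counted, the shifts centre on a median of -1.6 kcal/mol, with eight of ten inside -2.5 kcal/mol to -0.5 kcal/mol; this step is one of the counted; it lies within that span. With a further step of the class in view, take 1.6 kcal/mol off the value in the gas phase, and the result estimates that step's barrier in the conductor-like model of acetonitrile; that estimate has a margin of 1.1 kcal/mol, the farthest that the span runs from its median; such a margin leaves the continuum model's own error aside; more than half of the median shift is margin here (1.1 kcal/mol of 1.6 kcal/mol): the direction carries to a further step, the size much less so. This step's barrier by the rule is 28.8 kcal/mol less 1.6 kcal/mol, which is 27.2 kcal/mol; the barrier computed in the conductor-like model of acetonitrile is 26.7 kcal/mol; the gap, 0.5 kcal/mol, lies inside the margin; had nothing been taken off, 2.1 kcal/mol would lie between the two.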